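`FC(F)(F)[C:2]1=[CH:6][CH:9]=[CH:1][C@H:4]1[SiH3:3]>>FC(F)(F)[C:2]1([SiH3:3])[CH:6]=[CH:9][CH:1]=[CH:4]1`

`F[C:2]1=[CH:6][CH:9]=[CH:1][C@H:4]1[SiH3:3]>>F[C:2]1([SiH3:3])[CH:6]=[CH:9][CH:1]=[CH:4]1`

The two reactions drawn here belong to one class: read from left to right, each is a [1,5]-sigmatropic shift of a silyl group around a cyclopentadiene ring.

The single change between the two structures is the group on C2: a trifluoromethyl group in the trifluoromethyl member, a fluorine atom in the fluoro member. Each starting molecule is a silyl-substituted cyclopentadiene, a five-membered carbon ring made up of C2, C6, C9, C1 and C4, with double bonds at C2-C6 and C9-C1. C4 is the ring carbon with four single bonds; it carries a hydrogen and the silyl group, whose silicon is Si3. In both reactions, Si3-C2 forms and Si3-C4 breaks. In the ring, C2-C6 and C9-C1 each drop to a single bond, and C4-C1 and C6-C9 each rise to a double bond. The changed group is attached directly to C2, the ring atom that gains the bond to silicon, and C2 is bonded to C4, the atom that loses it. Each product is again a cyclopentadiene, now with C2 as the ring carbon with four single bonds: it bears the silyl group and the trifluoromethyl group in one member, the silyl group and the fluorine atom in the other.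

Every barrier below is an electronic energy at B3LYP-D3(BJ)/def2-SVP; for either member a barrier is the height above the reactant at its lowest located minimum; at 1.0 kcal/mol or less a gap counts as too close to call; no structure is optimised anew in the solvent model: the geometries are the gas-phase ones.

In the gas phase, the trifluoromethyl member has a barrier of 15.5 kcal/mol and the fluoro member one of 19.8 kcal/mol; between the two lies a gap of 4.3 kcal/mol, the trifluoromethyl member being the lower.

The barriers in a conductor-like polarizable continuum model of acetonitrile are 15.7 kcal/mol for the trifluoromethyl member and 19.8 kcal/mol for the fluoro member; the gap is 4.1 kcal/mol, and the lower barrier is the trifluoromethyl member's.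

Between the gas phase and the conductor-like model of acetonitrile the two barriers move by +0.2 kcal/mol (the trifluoromethyl member) and 0.0 kcal/mol (the fluoro member); the gap, the fluoro member's barrier less the trifluoromethyl member's, goes from +4.3 kcal/mol to +4.1 kcal/mol: a move of 0.2 kcal/mol.

Among 132 counted pairs that 107 reactions of the class form, by size, the median move is 0.1 kcal/mol for a barrier and 0.2 kcal/mol for a gap, and eight gaps of ten move by 0.5 kcal/mol or less; among the 98 pairs with a called gap in the gas phase the order is the same in the conductor-like model of acetonitrile for 95, the other way round for none and too close to call for 3; this pair is among those counted.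

If a further pair of this class is in question, the gap in the gas phase carries over to the conductor-like model of acetonitrile as it is, within 0.5 kcal/mol in eight cases of ten; a barrier's own median move, 0.1 kcal/mol, does not exceed a gap's 0.2 kcal/mol; none of these numbers says how accurate the continuum model is.

With 0.2 kcal/mol, the move of this pair's gap lies within the allowance of 0.5 kcal/mol; and the order stands: the lower barrier is the trifluoromethyl member's in the gas phase and in the conductor-like model of acetonitrile.

How often such an estimate holds was counted on some computed cases of the class; for further cases it may hold less often.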